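The ring in which the bonds change has six atoms at the saddle point, and they are the six labelled atoms of this reaction: `CS[C:9]([O:1][CH2:7][CH:6]=[C:8](C)C)=[S:4]>>CS[C:9](=[O:1])[S:4][C:8](C)(C)[CH:6]=[CH2:7]`. Going round: S4, C9, O1, C7, C6, C8, and from C8 back to S4. On the left stands `CSC(=S)OCC=C(C)C`, on the right `C=CC(C)(C)SC(=O)SC`; the step takes one molecule to one molecule. The step drawn here, read from left to right, is a concerted [3,3] rearrangement of an O-allylic thiono compound to the S-allylic thiolo compound.

Reactant, atom by atom. C9 carries a double bond to S4, a single bond to O1 and a single bond to the sulfur of a methylthio group. O1 links C9 to C7, a methylene carbon with two hydrogens. C7 is joined to C6, which has one hydrogen and a double bond to C8. C8 bears two methyl groups and no hydrogen. S4 is bonded to C9 alone, and C8 has no bond to it yet.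

Now the changes. The S4-C8 bond forms, and it is the one new bond of the step. The O1-C7 bond breaks, and it is the one bond lost. As drawn, C9-O1 rises to a double bond and S4-C9 drops to a single bond. On the carbon side, C7-C6 rises to a double bond and C6-C8 drops to a single bond.

Product, same walk. C9 now has a double bond to O1, a single bond to S4, and the methylthio group, which stays on C9 untouched. S4 links C9 to C8. C8 carries S4, C6 and the same two methyl groups. C6 keeps its one hydrogen, and C7 ends as a terminal methylene with its two hydrogens, bonded to C6 alone. No hydrogen moves and no methyl group moves.

Groups at the reacting atoms, as drawn: C7, the carbon parting from oxygen, has two hydrogens on it; C8, the carbon taking on sulfur, has two methyl groups on it; C9 has the methylthio group, whose sulfur stands outside the ring. At the saddle point the six atoms lie roughly as in the boat form of cyclohexane, not as in its chair form.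

Counted from the minimum at the reactant end of the path, the energies are electronic, at B3LYP-D3(BJ)/def2-SVP in the gas phase; how far a bond has come is measured by the share made of its change in Wiberg bond order from end to end of the path. 24.4 kcal/mol up to the saddle point, -5.5 kcal/mol from end to end of the path. The saddle point in numbers: S4-C8 2.71 Å (bond order 0.21) and O1-C7 1.98 Å (bond order 0.36). On the mean the two forming and breaking bonds have come 41% of their way at the saddle point; the 205 steps of its class computed alike show a median of 42%, eight of ten between 40% and 44%: this step lies at the lower edge of that span, within a point of its end. These steps split at their median reaction energy, -11.7 kcal/mol: the more downhill half has its saddle points at a median of 41%, the other half at 43%: 2 points apart, the more downhill half the less far along, but step by step the tie is weak (a correlation of +0.47 between reaction energy and progress; under +0.50): in this class the two halves do not part clearly; this step is of the less downhill half. Taken class by class, 167 classes computed alike: the classes' saddle points lie at a median of 26% in the third with the most downhill median reaction energies (-107.9 kcal/mol to -35.0 kcal/mol), 39% in the middle third, 51% in the third at the uphill end (-7.8 kcal/mol to +38.4 kcal/mol); this step's class, at -11.7 kcal/mol, belongs to the middle third; for related steps textbooks know this direction, the more downhill the earlier the saddle point, as the Hammond postulate. In 0 of every 100 steps of this step's class the bond that stands in S4-C8's place is further along at the saddle point than the one in O1-C7's, in 77 the other way round; in 23 the two are level or no call can be made; in this step O1-C7 is the further along. Within 2 points of the median of this step's class: there lie eight of ten or more of its steps, and so much a next step of the class has to allow for.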